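Start with what stands on the reacting atoms in `CC[C:2]#[N+:4][CH2-:5].C/[N:7]=[CH:8]/CC(F)(F)F>>CC[C:2]1=[N:4][CH2:5][N:7](C)[C@@H:8]1CC(F)(F)F`. On the left are two partners. The ylide `[CH2-:5][N+:4]#[C:2]CC` offers three atoms in a row: C2, N4 and C5. C2 carries an ethyl group. N4 carries no group of its own: it is bonded to C2 and C5 and bears the formal plus charge. C5 is a methylene end with two hydrogens, and it bears the formal minus charge. The imine `C/[N:7]=[CH:8]/CC(F)(F)F` offers N7 and C8, joined by a double bond. N7 carries a methyl group. C8 carries one hydrogen and a methylene group, and that methylene in turn carries a trifluoromethyl group. The three fluorines are on the second carbon out from C8.

As drawn, from left to right, this step is a 1,3-dipolar cycloaddition of a nitrile ylide to an imine.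

Now read the labels across the arrow. Two bonds form, C2-C8 and C5-N7. Each joins one end of the ylide to one end of the imine: C2 is joined to C8, and C5 is joined to N7. C8-N7 drops to a single bond. C5-N4 is drawn as a single bond on both sides of the arrow. The triple bond of the ylide stands as a double bond in the product, and the two formal charges of the ylide are gone.

The product `CC[C:2]1=[N:4][CH2:5][N:7](C)[C@@H:8]1CC(F)(F)F` is drawn as a five-membered ring of three carbons and two nitrogens. Walking round it from C2, the atoms run N4, C5, N7, C8 and back to C2. Every group from the left is still in place. The ethyl group stays on C2, the methyl group on N7, and the hydrogen and the fluorinated side chain on C8. C5 keeps its two hydrogens and now stands between the two nitrogens. N7 is bonded to three carbons: C5, C8 and the carbon of its methyl group. The ethyl group and the fluorinated side chain end up on neighbouring ring atoms, C2 and C8. C8 is drawn as a stereocentre, with one configuration given.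

Energies are electronic, at B3LYP-D3(BJ)/def2-SVP in the gas phase, counted from the complex of the two partners; how far a bond has come means the share made of its change in Wiberg bond order between the path's two ends. 9.9 kcal/mol up to the saddle point, -55.7 kcal/mol from end to end of the path. The saddle point has C2-C8 at 2.30 Å (bond order 0.28) and C5-N7 at 2.38 Å (bond order 0.23). 26%: so far, on the mean, the two forming bonds have come at the saddle point; over 31 steps of the class, computed alike, the median is 26%, and the middle eight tenths run from 25% to 27%: this step lies at that median. These steps split at their median reaction energy, -57.1 kcal/mol: the more downhill half has its saddle points at a median of 26%, the other half at 27%: within a point of each other: in this class the two halves do not part; this step is of the less downhill half. Three classes, computed alike and ordered by their median reaction energies, each with that median and, behind it, the median of how far the bonds have come at its saddle points: this step's class, 31 steps: -57.1 kcal/mol, 26%; a transfer of two hydrogens from an amine borane to a carbonyl group, 151 steps: -16.4 kcal/mol, 38%; a loss of carbon monoxide from a furan-2,3-dione to an alpha-oxoketene, 307 steps: +19.0 kcal/mol, 68%. On a next step of this step's class allow for one point to either side of the class's median: eight of ten or more of its steps lie within that.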